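Looking at `C=[C:1](O/[C:3](C)=[CH:9]\C)[NH2:6]>>C=[C:1]1O[C:3]1(C)[CH:9](C)[NH2:6]`, the forecaster thought of an amino group walking across the oxygen bridge while the carbon skeleton closes up. We can read the changes straight off the drawing. In the reactant `C=[C:1]([NH2:6])O/[C:3](C)=[CH:9]\C` the nitrogen N6 sits on C1, and C1 is joined through the oxygen to C3. C1-N6 breaks. C1-C3 forms, so a ring of three atoms closes in `C=[C:1]1O[C:3]1(C)[CH:9](C)[NH2:6]`, made of C1, the oxygen and C3. N6-C9 forms as well, which puts the amino group on the carbon next to that ring. C1, C3, C9 and N6 are the four reacting atoms, and they make up a ring of four atoms at the saddle point.

Now the forecast itself. The forecaster reasoned that the product should be much poorer in energy than the reactant. It thought that a small ring is bought at the price of the nitrogen lone pair's conjugation with the alkene. It reasoned that a carbon-nitrogen bond to an unsaturated carbon should be costly to break, and that the barrier should therefore stand above those of ordinary sigmatropic shifts. The forecaster judged that the two methyl groups would do little to bring it down. The forecaster argued that a product so high in energy should pull the transition state toward itself. It expected the nitrogen to have stretched away from its old carbon already. It expected the new bond from nitrogen to be somewhat longer still than the breaking one. The transition state should then be late, in the forecaster's view.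

Let us go through the geometry bond by bond. We start with the bond that has to go, and the optimised reactant has C1-N6 measuring 1.39 Å at the reactant end of the path. At the saddle point we find C1-N6 measuring 1.52 Å at the transition state. On that distance, the forecast of 2.05 Å for C1-N6 came out 0.53 Å too long. Next we look at the new bond from nitrogen, where the structure shows N6-C9 measuring 1.76 Å. The forecast of 2.10 Å for N6-C9 came out 0.34 Å too long. The ring-closing contact completes the set, with C1-C3 measuring 1.72 Å.

How far has each bond come? A word on terms before we answer: by bond order is meant the Wiberg bond order in the IAO basis, by charge the IAO charge, at B3LYP-D3(BJ)/def2-SVP. For the departing nitrogen, C1-N6 stands at 25% of its change in bond order at the transition state. For its new attachment, N6-C9 stands at 63% of its change in bond order, and for the ring closure, C1-C3 stands at 49% of its change in bond order. Over the whole set, on average the three forming and breaking bonds stand at 45% of their change in bond order. As to where that places the saddle point along the path, the blind forecast that the transition state would be late does not hold: this is a central transition state.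

What remains is the height. Our convention for the energies: what follows is electronic energy at M06-2X/def2-TZVP on geometries from B3LYP-D3(BJ)/def2-SVP in the gas phase wherever nothing else is named, with each barrier counted from the minimum at the reactant end of the path. Between the two ends of the path the calculation gives a reaction energy in electronic energy between the minima at the two ends of the path at M06-2X/def2-TZVP//B3LYP-D3(BJ)/def2-SVP in the gas phase that comes to 17.3 kcal/mol. For the climb itself we get a barrier of 84.2 kcal/mol in electronic energy above the minimum at the reactant end of the path at M06-2X/def2-TZVP//B3LYP-D3(BJ)/def2-SVP in the gas phase. Against that number, the blind forecast of 55.0 kcal/mol for the barrier in electronic energy above the minimum at the reactant end of the path at M06-2X/def2-TZVP//B3LYP-D3(BJ)/def2-SVP in the gas phase came out 29.2 kcal/mol too low.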